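`CC(=O)c1ccc([C:7]2=[C:2](Cl)[C:8](=[O:1])[C:4](=[O:9])[O:5]2)cc1>>CC(=O)c1ccc([C:7]([C:2](Cl)=[C:8]=[O:1])=[O:5])cc1.[C-:4]#[O+:9]`

`FC(F)[C:7]1=[C:2](Cl)[C:8](=[O:1])[C:4](=[O:9])[O:5]1>>[O+:9]#[C-:4].FC(F)[C:7](=[O:5])[C:2](Cl)=[C:8]=[O:1]`

One class holds both reactions shown: taken from left to right as drawn, either one is a loss of carbon monoxide from a furan-2,3-dione to an alpha-oxoketene.

The single change is the group on C7: the 4-acetylphenyl member carries a 4-acetylphenyl group there, and the difluoromethyl member carries a difluoromethyl group. On the left-hand side of each reaction stands one molecule, a five-membered ring holding one oxygen and four carbons, with two neighbouring carbonyl groups and a chlorine on the ring. On the right-hand side stand two molecules: an open-chain alpha-oxoketene and carbon monoxide.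

Reading the atoms across, the ring is made up of O5, C4, C8, C2 and C7. Two bonds break, O5-C4 and C4-C8, and that opens the ring and frees C4 with its oxygen O9 as carbon monoxide. No pair of atoms that was apart on the left-hand side is joined on the right-hand side. Four bonds between atoms that stay joined are drawn differently. O5-C7 rises to a double bond, which makes C7 a ketone carbon. C8-C2 rises to a double bond, which gives the ketene unit of C2, C8 and O1. C2-C7 drops to a single bond. C4-O9 is a double bond on the left-hand side and the triple bond of carbon monoxide on the right-hand side.

On both sides the changed group is bonded directly to C7, an atom whose bonds change. That places it next to O5 and C2. In the 4-acetylphenyl member the acetyl part stands further off, at the far end of the benzene ring.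

Only the level changes; the reaction energies stay electronic and in the gas phase; lower means further towards the negative; at 1.0 kcal/mol or less apart, two reaction energies are too close to call; both reaction energies are defined alike: the difference between the separate, relaxed molecules of the two sides, with the left-hand side subtracted; the four numbers rest on the structures optimised at B3LYP-D3(BJ)/def2-SVP. At M06-2X/def2-TZVP the reaction energy of the 4-acetylphenyl member is 21.5 kcal/mol and that of the difluoromethyl member 14.2 kcal/mol: the difluoromethyl member is lower in reaction energy by 7.3 kcal/mol. The reaction energies at ωB97M-V/def2-TZVP are 20.1 kcal/mol (the 4-acetylphenyl member) and 14.2 kcal/mol (the difluoromethyl member); the two differ by 5.9 kcal/mol, with the difluoromethyl member the lower. Subtracting the 4-acetylphenyl member's reaction energy from the difluoromethyl member's gives the energy of a formal exchange: the difluoromethyl member's reaction forwards, the 4-acetylphenyl member's backwards. The shifts from M06-2X/def2-TZVP to ωB97M-V/def2-TZVP are -1.4 kcal/mol (the 4-acetylphenyl member) and 0.0 kcal/mol (the difluoromethyl member): the difference goes from -7.3 kcal/mol to -5.9 kcal/mol, a change of 1.4 kcal/mol. For 345 pairs from 238 reactions of the class, 0.2 kcal/mol is the median size of a difference's change, 0.6 kcal/mol that of a reaction energy's shift; in eight pairs out of ten the change is 0.7 kcal/mol or less; for the 197 pairs that can be ranked at M06-2X/def2-TZVP, the ranking at ωB97M-V/def2-TZVP is the same in 184, reversed in none and too close to call in 13; this pair was itself counted. Given a further pair from this class, the difference at M06-2X/def2-TZVP is kept as the estimate at ωB97M-V/def2-TZVP, with 0.7 kcal/mol either way covering eight cases out of ten; the ranking is kept in 184 of 197 ranked pairs; single reaction energies are shifted at least twice as much, 0.6 kcal/mol against 0.2 kcal/mol in the median; the accuracy of either level is not what these counts test. This pair's own difference changes by 1.4 kcal/mol between the two settings, outside the rule's 0.7 kcal/mol; and the difluoromethyl member keeps the lower reaction energy from M06-2X/def2-TZVP to ωB97M-V/def2-TZVP.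

How often such an estimate holds was counted on some computed cases of the class; for further cases it may hold less often.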